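The bonds at stake in `O=[C:9]=[CH:1]c1cccs1.COC(=O)OC[CH:5]=[O:4]>>COC(=O)OC[C@@H:5]1[C@H:1](c2cccs2)[C:9](=O)[O:4]1` are C1-C5 and C9-O4. The step drawn here, read from left to right, is a [2+2] cycloaddition of a ketene with a carbonyl compound to a beta-lactone. Two molecules stand on the left of the arrow. The ketene `O=[C:9]=[CH:1]c1cccs1` has C9 as its central carbon, doubly bonded both to its own oxygen and to C1, and C1 carries one hydrogen and a thiophene ring, attached through the ring carbon next to sulfur. The second molecule, `COC(=O)OC[CH:5]=[O:4]`, is an aldehyde: C5 is doubly bonded to O4 and carries one hydrogen and a methylene group, and the oxygen on that methylene belongs to a methyl carbonate. One molecule stands on the right, `COC(=O)OC[C@@H:5]1[C@H:1](c2cccs2)[C:9](=O)[O:4]1`, built on a four-membered ring of three carbons and one oxygen. New on this side is C1-C5, which joins the ketene's substituted carbon to the aldehyde carbon. Also new is C9-O4, which closes the ring between the ketene's central carbon and the aldehyde oxygen. C1-C9 drops to a single bond, and C5-O4 drops to a single bond. C9 is now a carbonyl carbon inside the ring, bonded to O4 and to its doubly bonded oxygen outside the ring. The thiophene ring on C1 and the methylene on C5 now stand on neighbouring ring atoms. C1 and C5 are both stereocentres in the product, each drawn with a defined configuration. The comparison is of electronic energies in the gas phase; the geometries come from B3LYP-D3(BJ)/def2-SVP and stay the same at both levels; a reaction energy is the difference between the separate, relaxed molecules of the two sides. This step's reaction energy is -33.8 kcal/mol at B3LYP-D3(BJ)/def2-SVP and -26.9 kcal/mol at B3LYP-D3(BJ)/def2-TZVP, a shift of +6.9 kcal/mol. For this class (383 counted steps), the shift has its median at +6.3 kcal/mol; +5.4 kcal/mol to +7.4 kcal/mol holds eight of ten; this step is among those counted and lies inside that span. For a further step of this class, add 6.3 kcal/mol to its reaction energy at B3LYP-D3(BJ)/def2-SVP to estimate the one at B3LYP-D3(BJ)/def2-TZVP, give or take 1.1 kcal/mol (how far the span above reaches from its median); the margin is on the shift between the two levels alone, not on how accurate either level is. This step by the rule: -33.8 kcal/mol plus 6.3 kcal/mol comes to -27.5 kcal/mol, against -26.9 kcal/mol at B3LYP-D3(BJ)/def2-TZVP; 0.6 kcal/mol apart, inside the margin. With the geometries unchanged, a better level, ωB97M-V/def2-TZVP, gives this step a reaction energy of -34.5 kcal/mol.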